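`C[C:5](=[CH2:3])[O:7][CH2:6][C:1]#[C:8]c1cccc(C#N)c1>>C[C:5]([CH2:3][C:8](c1cccc(C#N)c1)=[C:1]=[CH2:6])=[O:7]`

`COC(=O)C[C:8]#[C:1][CH2:6][O:7][C:5](C)=[CH2:3]>>COC(=O)C[C:8]([CH2:3][C:5](C)=[O:7])=[C:1]=[CH2:6]`

Each of the two reactions drawn here, read from left to right, is a propargyl Claisen-type [3,3]-sigmatropic rearrangement to an allene.

The single change between the two structures is the group on C8. The 3-cyanophenyl member has a benzene ring on that carbon, with a cyano group at the ring's meta position. The (methoxycarbonyl)methyl member has a methylene there, and that methylene carries a methyl ester.

Everything else in the two reactants is the same. Each is an ether in which O7 links two carbon units. On one side is C6, the methylene of the propargyl unit, which is joined to C1 of the triple bond C1-C8. On the other side is C5, which carries a methyl group and a double bond to the terminal methylene C3.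

In both reactions, C3-C8 forms and O7-C6 breaks. In the same step, C5-O7 rises to a double bond, C3-C5 drops to a single bond, C6-C1 rises to a double bond, and the triple bond C1-C8 becomes a double bond. At the transition state, C3, C5, O7, C6, C1 and C8 form a ring of six atoms.

The changed group therefore sits directly on a reacting atom, C8, which gains the new carbon-carbon bond. The cyano group and the ester group each lie further off, beyond the atom attached to C8.

Each product holds a methyl ketone, made up of C5 and O7, linked through C3 to an allene. The allene runs C8, C1, C6, with C6 as its terminal methylene and the varied group on C8.

One set of geometries, from B3LYP-D3(BJ)/def2-SVP, serves both kinds of energy, and the harmonic frequencies come from there too; all barriers here come from one level, B3LYP-D3(BJ)/def2-SVP, in the gas phase; which barrier is the lower is said only for gaps over 1.0 kcal/mol; both members' barriers are counted from the reactant at its lowest located minimum; a free energy here means 298.15 K and an ideal gas at 1 atm for every molecule.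

In electronic energy the barrier is 28.3 kcal/mol for the 3-cyanophenyl member and 25.3 kcal/mol for the (methoxycarbonyl)methyl member: the (methoxycarbonyl)methyl member has the lower barrier, by 3.0 kcal/mol.

In free energy, the 3-cyanophenyl member has a barrier of 27.4 kcal/mol and the (methoxycarbonyl)methyl member one of 25.6 kcal/mol; between the two lies a gap of 1.8 kcal/mol, the (methoxycarbonyl)methyl member being the lower.

With the change of the kind of energy the 3-cyanophenyl member's barrier moves by -0.9 kcal/mol and the (methoxycarbonyl)methyl member's by +0.3 kcal/mol; the gap, the (methoxycarbonyl)methyl member's barrier less the 3-cyanophenyl member's, goes from -3.0 kcal/mol to -1.8 kcal/mol: a move of 1.2 kcal/mol.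

Over 100 counted pairs, made of 73 reactions of this class, a gap moves by 0.6 kcal/mol in the median where a barrier moves by 0.9 kcal/mol (sizes alone), and by 0.9 kcal/mol or less in eight pairs of ten; of the 77 pairs with a called gap in electronic energy the order is the same in free energy for 69, the other way round for none and too close to call for 8; this pair is among those counted.

As for a further pair of this class, take the gap in electronic energy as the estimate of the gap in free energy, usually to within 0.9 kcal/mol; against a gap's 0.6 kcal/mol, a barrier's own median move is 0.9 kcal/mol: more, but not twice as much; how true the harmonic treatment is lies outside these numbers.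

With 1.2 kcal/mol, the move of this pair's gap lies beyond the allowance of 0.9 kcal/mol; the (methoxycarbonyl)methyl member has the lower barrier in electronic energy and in free energy alike: the order holds.

How often such an estimate holds was counted on some computed cases of the class; for further cases it may hold less often.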